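How much does the barrier of this boron step depend on the level of theory?

Let us begin with the drawing: `Fc1ccccc1/[CH:9]=[CH:6]/[CH2:7][B:1]1OCCO1>>Fc1ccccc1[C@@H:9]([CH:6]=[CH2:7])[B:1]1OCCO1`. On the left, B1 is part of a five-membered ring with two oxygen atoms and a two-carbon bridge. B1 is bonded to the methylene carbon C7, C7 is bonded to C6, and C6 is joined by a double bond to C9. C9 bears a benzene ring with a fluorine atom on the ring carbon next to the point of attachment. On the right, B1 is bonded to C9, which now bears the benzene ring, one hydrogen and a vinyl group made of C6 and C7. The new bond B1-C9 forms and B1-C7 breaks. C7-C6 rises to a double bond, and C6-C9 drops to a single bond.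

As drawn, from left to right, this step is a 1,3-borotropic shift of an allylboron compound.

The saddle point and the minima on both sides were optimised at B3LYP-D3(BJ)/def2-SVP, and each other level is a single point on those geometries. What does going to each of the other two levels do to the barrier? How high is the barrier at each?

What follows is electronic energy at B3LYP-D3(BJ)/def2-SVP in the gas phase wherever nothing else is named, with each barrier counted from the reactant at its lowest located minimum.

Take first the level that keeps the basis set of the geometry's own level. With that basis set kept, in electronic energy in the gas phase, the change from B3LYP-D3(BJ)/def2-SVP to B3LYP/def2-SVP//B3LYP-D3(BJ)/def2-SVP raises the barrier, counted from the reactant at its lowest located minimum, by 2.5 kcal/mol. Now let the basis set be the one thing changed: in electronic energy in the gas phase, the change from B3LYP-D3(BJ)/def2-SVP to B3LYP-D3(BJ)/6-31G(d)//B3LYP-D3(BJ)/def2-SVP raises the barrier, counted from the reactant at its lowest located minimum, by 1.1 kcal/mol.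

With those shifts in hand, we can turn to the barriers themselves. In the calculation, the barrier in electronic energy above the reactant at its lowest located minimum in the gas phase, always with the saddle point and the minima on both sides as optimised at B3LYP-D3(BJ)/def2-SVP, comes to 41.8 kcal/mol at B3LYP-D3(BJ)/def2-SVP, 44.3 kcal/mol at B3LYP/def2-SVP and 42.9 kcal/mol at B3LYP-D3(BJ)/6-31G(d).

And what separates the two sides of the drawing once both have relaxed? The geometry's own level has a reaction energy in electronic energy between the separate, relaxed molecules of the two sides at B3LYP-D3(BJ)/def2-SVP in the gas phase that comes to 4.3 kcal/mol. Taking the levels in the same order, the next entry is a reaction energy in electronic energy between the separate, relaxed molecules of the two sides at B3LYP/def2-SVP//B3LYP-D3(BJ)/def2-SVP in the gas phase that comes to 6.8 kcal/mol. The third entry is a reaction energy in electronic energy between the separate, relaxed molecules of the two sides at B3LYP-D3(BJ)/6-31G(d)//B3LYP-D3(BJ)/def2-SVP in the gas phase that comes to 4.3 kcal/mol.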